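Two bonds to make in `Clc1ccccc1[C:4]#[N+:9][O-:5].O=C[C:7](Cl)=[CH2:6]>>O=C[C@@:7]1(Cl)[C:4](c2ccccc2Cl)=[N:9][O:5][CH2:6]1`: C4-C7 and O5-C6; as drawn, no bond breaks outright. The step drawn here, read from left to right, is a 1,3-dipolar cycloaddition of a nitrile oxide to an alkene.

Going through the partners atom by atom, for my own later use. The nitrile oxide `[O-:5][N+:9]#[C:4]c1ccccc1Cl` brings a chain of three atoms: C4, N9, O5. C4 is triple-bonded to N9, and O5 is single-bonded to N9. N9 carries the formal positive charge, O5 the formal negative one. C4 bears one group, a phenyl ring with a chlorine at the ortho position, right next to the ring carbon attached to C4.

The alkene `[CH2:6]=[C:7](Cl)C=O` brings the double bond C7-C6. C6 is a bare methylene end with two hydrogens and no other group. C7 carries both substituents: a chlorine directly on it and an aldehyde group, attached through the carbonyl carbon. So every group on the alkene sits on C7.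

Now the pairing. The carbon end of the chain, C4, meets the chlorine-bearing C7, and C4-C7 is a new carbon-carbon bond. The oxygen end, O5, meets the methylene end C6, and O5-C6 is a new carbon-oxygen bond.

The product `O=C[C@:7]1(Cl)[CH2:6][O:5][N:9]=[C:4]1c1ccccc1Cl` has a ring of five atoms, running C4, N9, O5, C6, C7 and back to C4. In that drawing C4-N9 is a double bond, and C7-C6 drops to a single bond. O5-N9 is drawn single on both sides, and the product carries no formal charges. C4 keeps the chlorinated phenyl ring. C6 is now a methylene between O5 and C7. C7 has four different neighbours, namely the chlorine, the aldehyde carbon, C4 and C6, and the drawing gives it a defined configuration.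

At the saddle point the reacting atoms form a ring of five atoms, and the aldehyde's carbonyl group lies s-trans to the reacting double bond C7-C6.

A bond's progress is the share made of its change in Wiberg bond order from end to end of the path; the energies, electronic, in the gas phase, at B3LYP-D3(BJ)/def2-SVP, count from the complex of the two partners. 15.6 kcal/mol up to the saddle point, -25.0 kcal/mol from end to end of the path. The saddle point has C4-C7 at 2.26 Å (bond order 0.26) and O5-C6 at 2.03 Å (bond order 0.37). There the two forming bonds have come 33% of their way on the mean; in its class, 1,461 steps computed alike, the median is 26% and eight of ten lie between 21% and 31%: this step lies over the upper end of that span. Halved at the median of their reaction energies, -34.6 kcal/mol, these steps show a median of 24% at the saddle points of the more downhill half and of 29% in the other half: in this class the bonds have come less far at the saddle points of the more downhill steps; this step is of the less downhill half. Three classes computed alike, in the order of their median reaction energies, each with that median and with the median of how far the bonds have come at its saddle points: this step's own class, 1,461 steps: -34.6 kcal/mol, 26%; 142 steps of the kind a loss of carbon dioxide from a beta-lactone ([2+2] cycloreversion to an alkene): -14.7 kcal/mol, 59%; 71 steps of the kind a 1,3-dipolar cycloaddition of nitrous oxide to an alkene: +0.9 kcal/mol, 42%. On a next step of this step's class allow for 5 points to either side of the class's median: eight of ten or more of its steps lie within that; less far the more downhill that next step is. For steps of this kind the more reliable ωB97M-V/def2-TZVP puts the reaction energy about 10 kcal/mol lower than B3LYP-D3(BJ)/def2-SVP does, which would make it about -35 kcal/mol for this step. At ωB97M-V/def2-TZVP the median reaction energy for this step's class would be about -45 kcal/mol in place of -34.6 kcal/mol. At ωB97M-V/def2-TZVP the median reaction energy for the 1,3-dipolar cycloaddition of nitrous oxide to an alkene would be about -5 kcal/mol in place of +0.9 kcal/mol, so over half of the steps counted for it are downhill, not uphill.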